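Notes to self, one step, read from the drawing. In `Fc1cc(F)cc([C:6]2=[CH:5][CH2:9]O[CH2:3]2)c1` the reacting hydrogens sit on the two ring methylene carbons, and each of those carbons is bonded to the ring oxygen. Their carbon neighbours differ: C9 is bonded to C5, an alkene carbon bearing one hydrogen, while C3 is bonded to C6, the other alkene carbon, which bears a phenyl ring with a fluorine on each of its two meta positions. The step as drawn is `Fc1cc(F)cc([C:6]2=[CH:5][CH2:9]O[CH2:3]2)c1>>Fc1cc(F)cc(-[c:6]2[cH:5][cH:9]o[cH:3]2)c1.[H][H]`. The step drawn here, read from left to right, is a loss of dihydrogen from a five-membered ring (a 1,4-elimination across the ring).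

So what changes? C9 carries H9 and a second hydrogen; C3 carries H3 and a second hydrogen. Of these four hydrogens, H9 and H3 are the ones that go. C9 and C3 are both bonded to the ring oxygen, so H9 and H3 start on the two carbons flanking it. Two bonds break, H9-C9 and C3-H3, and one forms, H9-H3, which gives the dihydrogen molecule `[H][H]`. The other changes are in the carbon part of the ring. C5-C6, the one ring double bond of the reactant, drops to a single bond. C9-C5 rises to a double bond, and C6-C3 rises to a double bond. No other bond is touched: the two carbon-oxygen bonds stay single, and the hydrogen on C5, the bond from C6 to the difluorophenyl ring and both carbon-fluorine bonds all stay. New in `Fc1cc(F)cc(-[c:6]2[cH:5][cH:9]o[cH:3]2)c1`: a furan ring, with C9 and C3 each bearing one hydrogen.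

Counted from the reactant at its lowest located minimum: electronic energies, gas phase, geometries from B3LYP-D3(BJ)/def2-SVP throughout. Between B3LYP-D3(BJ)/def2-SVP and B3LYP-D3(BJ)/def2-TZVP this step's barrier moves by +1.6 kcal/mol: from 51.3 kcal/mol to 52.9 kcal/mol. For that change the class's median is +0.9 kcal/mol over 149 steps computed alike; eight of ten lie between +0.3 kcal/mol and +1.7 kcal/mol; this step lies inside that span. A next step of this class computed alike: its barrier at B3LYP-D3(BJ)/def2-SVP plus the class's median, give or take 0.8 kcal/mol, is what to expect at B3LYP-D3(BJ)/def2-TZVP: it held in eight of ten or more of these steps. Held against this step: the sum, 52.2 kcal/mol, lies 0.7 kcal/mol from the barrier at B3LYP-D3(BJ)/def2-TZVP, 52.9 kcal/mol: inside the allowance.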